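`C[C:8]1([C:3](N)=[CH2:7])N[C:5]1(C)[CH3:2]`

An amino group and a methylene end, C7, sit on C3, and C3 is attached to C8, a carbon of a three-membered ring: `C[C:8]1([C:3](N)=[CH2:7])N[C:5]1(C)[CH3:2]>>C/[C:8](N[C:5](C)=[CH2:2])=[C:3](/N)[CH3:7]`. The steps classed with this one are steps that start from one molecule, taken from two public data sets and computed anew; they share one pattern of bonds with it: a carbon-hydrogen bond forms, a carbon-carbon bond breaks, a carbon-hydrogen bond breaks, two carbon-carbon single bonds become double bonds and a carbon-carbon double bond becomes a single bond. For the class it counts which bonds change and which of them share an atom, nothing else in the molecule; no member has more than 10 non-hydrogen atoms. The ring of the reactant consists of C8, C5 and a nitrogen that bears one hydrogen. C8 also carries a methyl group. C5 carries two methyl groups, and one of them is C2, which bears H2. The ring bond C8-C5 breaks, and the ring opens there. C2-H2 breaks and C7-H2 forms in the same step. C5-C2 rises to a double bond, C8-C3 rises to a double bond, and C7-C3 drops to a single bond. At the saddle point the reacting atoms C2, H2, C7, C3, C8 and C5 form a ring of six atoms. The product is an open chain: the nitrogen links C5 and C8, both now alkene carbons, C7 is a new methyl group on C3, and the amino group on C3 stands trans to the methyl group on C8. B3LYP-D3(BJ)/def2-SVP, gas phase, for energies, geometries and harmonic frequencies alike; in this class one molecule passes through the saddle point, and both barriers count from the minimum at the reactant end of the path. To the electronic barrier is added the change in zero-point energy, the energy that a molecule's vibrations keep even at absolute zero. The electronic barrier of this step, 53.8 kcal/mol, becomes 50.1 kcal/mol with zero-point energy: the correction amounts to -3.7 kcal/mol. In the 41 steps counted for this class the median correction is -4.3 kcal/mol, four in five from -5.2 kcal/mol to -3.6 kcal/mol; this step's correction lies inside that range. To estimate a further step of this class, take 4.3 kcal/mol off its electronic barrier and expect to be within 0.9 kcal/mol, as for at least four in five counted steps. 53.8 kcal/mol less 4.3 kcal/mol leaves 49.5 kcal/mol; computed: 50.1 kcal/mol; the gap, 0.6 kcal/mol, lies inside the margin.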